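`C1CC1/[CH:1]=[CH:6]/[CH2:9][O:5][CH:2]=[CH2:3]`

A: Two bonds carry the step. C3-C1 forms and O5-C9 breaks. The reactant is `C1CC1/[CH:1]=[CH:6]/[CH2:9][O:5][CH:2]=[CH2:3]`, an ether oxygen O5 holding a vinyl group on one side and an allyl chain on the other.

B: And the other four bonds among those atoms?

A: As drawn, C2-O5 rises to a double bond and C9-C6 rises to a double bond. C3-C2 drops to a single bond, and C6-C1 drops to a single bond. The product is `C1CC1[C@@H:1]([CH2:3][CH:2]=[O:5])[CH:6]=[CH2:9]`, with an aldehyde group at C2 and a vinyl group made of C6 and C9.

B: C1 also bears the cyclopropyl group. Does that ring take part?

A: None of its bonds changes. C1 becomes a stereocentre, joined to the cyclopropyl group, to C3 and to C6.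

B: What does the saddle point look like?

A: The reacting atoms form a ring of six atoms there, in a boat shape. The geometries were optimised at B3LYP-D3(BJ)/def2-SVP, saddle point and minima alike, and each further level is a single point on those structures.

B: Then I have two questions. How high is the barrier at the geometry's own level, and how differently do the other levels price it? Give me the convention before any energy.

A: Here it is: what follows is electronic energy at B3LYP-D3(BJ)/def2-SVP in the gas phase wherever nothing else is named, with each barrier counted from the reactant at its lowest located minimum. For the climb to the boat saddle point the calculation finds a barrier in electronic energy above the reactant at its lowest located minimum at B3LYP-D3(BJ)/def2-SVP in the gas phase that comes to 30.9 kcal/mol.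

B: And the energy between the two sides?

A: The aldehyde side comes out with a reaction energy in electronic energy between the separate, relaxed molecules of the two sides at B3LYP-D3(BJ)/def2-SVP in the gas phase that comes to -13.1 kcal/mol.

B: Keep that functional and change only the basis set.

A: The single points yield a barrier in electronic energy above the reactant at its lowest located minimum at B3LYP-D3(BJ)/def2-TZVP//B3LYP-D3(BJ)/def2-SVP in the gas phase that comes to 29.4 kcal/mol. Against the geometry's own level, going from B3LYP-D3(BJ)/def2-SVP to B3LYP-D3(BJ)/def2-TZVP//B3LYP-D3(BJ)/def2-SVP, in electronic energy in the gas phase, lowers the barrier, counted from the reactant at its lowest located minimum, by 1.5 kcal/mol.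

B: Now the next functional, starting with the Pople basis.

A: There the same structures show a barrier in electronic energy above the reactant at its lowest located minimum at M06-2X/6-31G(d)//B3LYP-D3(BJ)/def2-SVP in the gas phase that comes to 39.1 kcal/mol. As a shift, going from B3LYP-D3(BJ)/def2-SVP to M06-2X/6-31G(d)//B3LYP-D3(BJ)/def2-SVP, in electronic energy in the gas phase, raises the barrier, counted from the reactant at its lowest located minimum, by 8.2 kcal/mol.

B: What does this level make of the reaction energy?

A: It has a reaction energy in electronic energy between the separate, relaxed molecules of the two sides at M06-2X/6-31G(d)//B3LYP-D3(BJ)/def2-SVP in the gas phase that comes to -12.9 kcal/mol.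

B: And the same functional with the other basis set?

A: That pairing returns a barrier in electronic energy above the reactant at its lowest located minimum at M06-2X/def2-TZVP//B3LYP-D3(BJ)/def2-SVP in the gas phase that comes to 39.0 kcal/mol. Set beside the starting level, going from B3LYP-D3(BJ)/def2-SVP to M06-2X/def2-TZVP//B3LYP-D3(BJ)/def2-SVP, in electronic energy in the gas phase, raises the barrier, counted from the reactant at its lowest located minimum, by 8.2 kcal/mol.

B: One level is left.

A: For it the structures carry a barrier in electronic energy above the reactant at its lowest located minimum at ωB97X-D/def2-SVP//B3LYP-D3(BJ)/def2-SVP in the gas phase that comes to 38.4 kcal/mol.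

B: And its shift?

A: Here going from B3LYP-D3(BJ)/def2-SVP to ωB97X-D/def2-SVP//B3LYP-D3(BJ)/def2-SVP, in electronic energy in the gas phase, raises the barrier, counted from the reactant at its lowest located minimum, by 7.5 kcal/mol.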